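As drawn in `COC(=O)[N-:4]/[N+:9](C)=[N:5]/C.N#CC[CH:1]=[CH2:8]>>COC(=O)[N:4]1[N:9](C)[N:5](C)[C@@H:1](CC#N)[CH2:8]1`, a methoxycarbonyl group sits on N4, methyl groups sit on N9 and N5, and a cyanomethyl group sits on the alkene carbon C1, whose neighbour C8 carries only two hydrogens.

The step drawn here, read from left to right, is a 1,3-dipolar cycloaddition of an azimine to an alkene.

The azimine on the left is an open chain of three nitrogens, with N9 in the middle. N4 bears a formal negative charge, N9 bears a formal positive charge, and a double bond joins N9 to N5. Its partner is a nitrile with a terminal alkene: C8 is a methylene end, doubly bonded to C1, and C1 holds one hydrogen. On the right stands a single molecule, a saturated five-membered ring of three nitrogens and two carbons, with no formal charge on any atom. N5-C1 is a new bond, N4-C8 is a new bond, and these two bonds close the ring. N5-N9 drops to a single bond, and C1-C8 drops to a single bond. In the product C1 is a stereocentre, drawn as one configuration, with N5, C8, the cyanomethyl carbon and a hydrogen as its neighbours.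

Both levels are run on one set of geometries, from B3LYP-D3(BJ)/def2-SVP; electronic energies in the gas phase are used throughout; reaction energies are differences between the separate, relaxed molecules of the two sides. From M06-2X/def2-TZVP to ωB97M-V/def2-TZVP this step's reaction energy goes from -43.7 kcal/mol to -45.3 kcal/mol; the shift is -1.6 kcal/mol. In this class, with 232 steps counted, the shift has a median of -2.1 kcal/mol, eight of ten from -2.6 kcal/mol to -1.2 kcal/mol; this step is among those counted and lies inside that span. As to a further step of the class, its reaction energy at M06-2X/def2-TZVP less 2.1 kcal/mol stands for the one at ωB97M-V/def2-TZVP, with a margin of 0.9 kcal/mol (how far that span reaches from its median); the margin is on the shift between the two levels alone, not on how accurate either level is. This step by the rule: -43.7 kcal/mol less 2.1 kcal/mol comes to -45.8 kcal/mol, where ωB97M-V/def2-TZVP gives -45.3 kcal/mol; the two values lie 0.5 kcal/mol apart, inside the margin.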